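Student: In this step, how far along its path does the saddle point lie, and where does that stand among the steps of its class?

Tutor: Let us begin at the reactant end of the path, before any bond has started to change. The reaction as drawn is `[cH:7]1[cH:1][n:11][n:4][cH:2][n:3]1.C[Se][CH:8]=[CH2:9]>>C[Se][C@H:8]1[C@@H:2]2[N:4]=[N:11][C@@H:1]([CH:7]=[N:3]2)[CH2:9]1`. The step drawn here, read from left to right, is a Diels-Alder reaction of an azine with an alkene.

The azine `[cH:7]1[cH:1][n:11][n:4][cH:2][n:3]1` is a six-membered ring of three nitrogen atoms and three carbon atoms. Walk round it by the labels: C7, C1, N11, N4, C2, N3, and back to C7. N11 and N4 are neighbours, and N3 stands between C2 and C7. Every ring carbon bears one hydrogen, and the ring carries no other group. The alkene `[CH2:9]=[CH:8][Se]C` is methyl vinyl selenide. Its double bond joins C8 and C9. C9 is a methylene end with two hydrogens. C8 bears one hydrogen and a selenium atom, and that selenium carries a methyl group.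

Now look at the reacting atoms. On the azine they are C1 and C2, which stand opposite each other across the ring. C1 bears its hydrogen and has N11 and C7 as neighbours. C2 bears its hydrogen and sits between two nitrogens, N4 and N3. On the alkene they are the two ends of the double bond. Two bonds form: C1-C9 is one new bond and C2-C8 is the other. The selenium-bearing carbon C8 is thus joined to C2, the carbon between the two nitrogens, and the methylene end C9 is joined to C1.

No bond breaks as drawn, but several change their order. C1-N11 drops to a single bond. N4-C2 drops to a single bond. C7-C1 drops to a single bond. C2-N3 drops to a single bond. C9-C8 drops to a single bond. N11-N4 rises to a double bond. C7-N3 rises to a double bond.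

The product `C[Se][C@@H:8]1[CH2:9][C@@H:1]2[CH:7]=[N:3][C@H:2]1[N:4]=[N:11]2` is bridged. C1 and C2 are its bridgeheads, each with its hydrogen, and three bridges of two atoms run between them: N11 and N4, C7 and N3, and C9 and C8. The methylseleno group stays on C8, next to the bridgehead C2, and C9 is a methylene group next to the bridgehead C1.

At B3LYP-D3(BJ)/def2-SVP in the gas phase: electronic energies, counted from the complex of the two partners; a bond's progress is the share made of its change in Wiberg bond order between the path's two ends. The barrier comes to 23.2 kcal/mol, the reaction energy to -7.2 kcal/mol. The saddle point in numbers: C1-C9 2.04 Å (bond order 0.46) and C2-C8 2.22 Å (bond order 0.35). On the mean the two forming bonds have come 43% of their way at the saddle point; the 422 steps of its class computed alike show a median of 42%, eight of ten between 39% and 45%: this step lies inside that span. These steps split at their median reaction energy, -5.7 kcal/mol: the more downhill half has its saddle points at a median of 41%, the other half at 44%: in this class the bonds have come less far at the saddle points of the more downhill steps; this step is of the more downhill half. Three classes, computed alike and ordered by their median reaction energies, each with that median and, behind it, the median of how far the bonds have come at its saddle points: 789 steps of the kind a 1,3-dipolar cycloaddition of a nitrile sulfide to an alkene: -35.1 kcal/mol, 27%; 49 steps of the kind a 1,3-dipolar cycloaddition of a nitrile oxide to an imine: -33.2 kcal/mol, 24%; this step's own class, 422 steps: -5.7 kcal/mol, 42%. In this step's class the bonds have come within 3 points of the class's median in eight of ten or more of the steps: so much to allow for on a next step of the class; less far the more downhill that next step is. With the geometries unchanged, a better level, ωB97M-V/def2-TZVP, gives this step a reaction energy of -13.3 kcal/mol. At ωB97M-V/def2-TZVP the median reaction energy for this step's class would be about -12 kcal/mol in place of -5.7 kcal/mol. At ωB97M-V/def2-TZVP the median reaction energy for the 1,3-dipolar cycloaddition of a nitrile sulfide to an alkene would be about -45 kcal/mol in place of -35.1 kcal/mol.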